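The forecaster in this case could see the structures of the two reacting molecules, the bonds that change, the level of theory, the medium and the questions being asked; it could see no number of the calculation. Read from the structures alone, the step is `c1ccc([N+:3](=[CH2:9])[O-:5])cc1.Fc1c(F)c(F)c([C:6]#[CH:8])c(F)c1F>>Fc1c(F)c(F)c([C:6]2=[CH:8][O:5][N:3](c3ccccc3)[CH2:9]2)c(F)c1F`. The step drawn here, read from left to right, is a 1,3-dipolar cycloaddition of a nitrone to an alkyne. Partner A is `[CH2:9]=[N+:3]([O-:5])c1ccccc1`, which bears N3, O5 and C9, and partner B is `[CH:8]#[C:6]c1c(F)c(F)c(F)c(F)c1F`, which bears C6 and C8.

In the drawing, C6 carries a phenyl ring with five fluorine atoms, and C8 is the terminal alkyne carbon with its hydrogen. On the other molecule, C9 is a methylene end and N3 carries an unsubstituted phenyl group. Two bonds form, C9-C6 and O5-C8, and a ring of five atoms closes. C9-N3, a double bond in partner A, drops to a single bond, and C6-C8, a triple bond in partner B, ends as a double bond in the product.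

The forecaster reasoned that the fluorinated ring would make partner B the electron-poor side, and that donation would run from partner A into partner B. It mistook the nitrone carbon for the nucleophilic end, which in a nitrone is the oxygen. The forecaster also wrongly thought the ring conjugated to C6 should favour attack at that carbon, whereas an electron-poor ring there makes the far carbon, C8, the electrophilic one. It expected C9-C6 to be the more advanced of the two forming bonds, with O5 reaching C8 from a greater distance. The forecaster argued that the phenyl group on N3 would slightly lower the reactivity of the dipole and push the barrier up a little. The forecaster pictured a geometry midway between reactant and product, with forming bonds that would be neither very loose nor nearly complete.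

The next question concerns the height of the climb. Here the level is ωB97M-V/def2-TZVP//B3LYP-D3(BJ)/def2-SVP in the gas phase, energies are told in electronic energy and a barrier is measured from the complex of the two partners, save where something else is named. On the geometries optimised at B3LYP-D3(BJ)/def2-SVP, the saddle point's and those of the minima on both sides, the barrier in electronic energy above the complex of the two partners in the gas phase comes to 15.4 kcal/mol at B3LYP-D3(BJ)/def2-SVP, 8.5 kcal/mol at B3LYP/6-31G(d), 17.9 kcal/mol at M06-2X/def2-TZVP, 18.8 kcal/mol at ωB97X-D/def2-TZVP and 17.4 kcal/mol at ωB97M-V/def2-TZVP. The blind forecast of 16.0 kcal/mol for the barrier in electronic energy above the complex of the two partners at ωB97M-V/def2-TZVP//B3LYP-D3(BJ)/def2-SVP in the gas phase turned out 1.4 kcal/mol too low, which counts as a hit. For the step as a whole, the calculation has a reaction energy of -46.7 kcal/mol at ωB97M-V/def2-TZVP//B3LYP-D3(BJ)/def2-SVP in the gas phase, in electronic energy, between the minima at the two ends of the path.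

Now the saddle point itself. Along the path the bonds change in one stage, and the structure has a single imaginary frequency of 363i cm-1. Of the stretching of the two forming bonds in the imaginary mode, C9-C6 makes up 57%. For the new carbon-carbon bond, the optimised geometries have C9-C6 measuring 2.33 Å at the transition state, and next to it C9-C6 measuring 1.52 Å at the product end of the path. The blind forecast of 2.15 Å for C9-C6 at the transition state turned out 0.18 Å too short. The new carbon-oxygen bond comes with O5-C8 measuring 2.05 Å, and next to it O5-C8 measuring 1.35 Å at the product end of the path. As to this second contact, the blind forecast of 2.35 Å for O5-C8 at the transition state turned out 0.30 Å too long.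

What does it cost to bring the partners into this geometry? The electronic distortion energy of partner B at B3LYP-D3(BJ)/def2-SVP in the gas phase, 10.9 kcal/mol, is larger than that of partner A, 7.8 kcal/mol. Against that cost stands an electronic interaction energy of -15.0 kcal/mol between the two distorted partners at the transition state at B3LYP-D3(BJ)/def2-SVP in the gas phase.

The frontier orbitals of the two partners come next. Partner A has the HOMO of partner A at -6.2 eV at B3LYP-D3(BJ)/def2-SVP and the LUMO of partner A at -1.6 eV at B3LYP-D3(BJ)/def2-SVP. Partner B has the HOMO of partner B at -7.2 eV at B3LYP-D3(BJ)/def2-SVP and the LUMO of partner B at -1.8 eV at B3LYP-D3(BJ)/def2-SVP. Between the two partners, the gap from the HOMO of partner A to the LUMO of partner B at B3LYP-D3(BJ)/def2-SVP, 4.3 eV, is smaller than the gap from the HOMO of partner B to the LUMO of partner A at B3LYP-D3(BJ)/def2-SVP, 5.6 eV.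

The electron distribution at the saddle point is the remaining matter. The bond orders are of Wiberg's kind, in the IAO basis and the charges are IAO charges, at B3LYP-D3(BJ)/def2-SVP. Between the partners, partner A has given up 0.08 e of charge at the transition state, and partner B has taken up 0.08 e of charge at the transition state. On the nitrone's two reacting ends, the calculation starts from -0.26 e on C9 at the reactant end of the path and arrives at -0.18 e on C9 at the transition state. The oxygen end goes from -0.50 e on O5 at the reactant end of the path to -0.42 e on O5 at the transition state.

How far have the bonds come at this point? Among the bonds present from the start, the saddle point has a bond order of 1.42 for C9-N3, a bond order of 2.44 for C6-C8 and a bond order of 1.21 for N3-O5. The forming bonds stand at a bond order of 0.27 for C9-C6 and a bond order of 0.34 for O5-C8. C9-C6 stands at 27% of its change in bond order, and O5-C8 stands at 31% of its change in bond order. At the transition state, O5-C8 and C9-C6 are about equally far along. The two forming bonds have made 29% of their change in bond order on average at the transition state. On the position of the saddle point along the path, the blind forecast that the transition state would be central does not hold: the transition state is early.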